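Three bonds are at stake in `CC(=O)N(C)C[C:7]#[CH:9].C[S:6][OH:2]>>CC(=O)N(C)C[C:7](=[CH2:9])[S@:6](C)=[O:2]`: C9-H2 forms, C7-S6 forms and O2-H2 breaks. The step drawn here, read from left to right, is a syn addition of a sulfenic acid to an alkyne over five centres, giving the vinyl sulfoxide.

The left side holds two molecules. One of them is a terminal alkyne: C7 and C9 are joined by the triple bond, C9 carries one hydrogen of its own, and C7 carries a methylene group that leads to a nitrogen atom. That nitrogen also bears a methyl group and an acetyl group, and this whole part is drawn alike on both sides. In the other molecule, S6 is bonded to a methyl group and to O2, and O2 carries H2. The right side is one molecule. There C7 is bonded to S6, C9 is a methylene end that holds the former H2, and C9-C7 is drawn as a double bond. S6 has two neighbours on the left, the methyl carbon and O2; on the right it has three, with C7 added. O2 stays on S6 and is drawn doubly bonded to it. Each alkyne carbon thus takes up one new partner, S6 at C7 and H2 at C9, and H2 is the atom that changes its place between the two molecules.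

Two conventions apply to what comes. Energies are given in electronic energy at B3LYP-D3(BJ)/def2-SVP in the gas phase and a barrier is counted from the complex of the two partners, unless something else is named. The bond orders are of Wiberg's kind, in the IAO basis.

Along the path, the atoms to watch are H2, with O2 and C9, and S6, with C7. 2% of the way along the stretch of the path in which the bonds change, the electronic energy at B3LYP-D3(BJ)/def2-SVP in the gas phase lies 10.3 kcal/mol above the complex of the two partners; C9-H2 measures 1.88 Å (bond order 0.07), C7-S6 measures 2.75 Å (0.09), O2-H2 measures 0.99 Å (0.79). The path has a single stage.

Where does the transition state lie? The transition state lies at 51% of the stretch of the path in which the bonds change. What do C9-H2, C7-S6 and O2-H2 measure at that point? 51% of the way along the stretch of the path in which the bonds change, the electronic energy at B3LYP-D3(BJ)/def2-SVP in the gas phase lies 18.5 kcal/mol above the complex of the two partners; C9-H2 measures 1.48 Å (bond order 0.34), C7-S6 measures 2.33 Å (0.40), O2-H2 measures 1.14 Å (0.54). How far have the bond changes come there? Judged by how far the bond changes have come at the transition state, 39% on average (under 40% early, over 60% late), the transition state is early; the per cent of the stretch says where it lies on the way, which is another measure.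

How high is the barrier? The climb comes out as an 18.5 kcal/mol barrier at B3LYP-D3(BJ)/def2-SVP in the gas phase, in electronic energy, above the complex of the two partners. Beside it stands a 21.0 kcal/mol barrier at ωB97M-V/def2-TZVP//B3LYP-D3(BJ)/def2-SVP in the gas phase, in electronic energy, above the complex of the two partners.

The same three bonds can be read once more at C9, C7 and O2. 98% of the way along the stretch of the path in which the bonds change, the electronic energy at B3LYP-D3(BJ)/def2-SVP in the gas phase lies 7.1 kcal/mol below the complex of the two partners; C9-H2 measures 1.10 Å (bond order 0.88), C7-S6 measures 1.99 Å (0.77), O2-H2 measures 1.94 Å (0.05). The point at 98% of that stretch is not the path's end: its energy stands 7.3 kcal/mol above the minimum at the product end of the path. The step has a -14.4 kcal/mol reaction energy at B3LYP-D3(BJ)/def2-SVP in the gas phase, in electronic energy, between the minima at the two ends of the path. The def2-SVP basis is too small for the bonds of oxidised sulfur. With the geometries unchanged, a better level, ωB97M-V/def2-TZVP, gives this step a reaction energy of -21.9 kcal/mol.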